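In `C[C:2](=[O:9])[C@H:4](c1ccccn1)[SiH:6](C)C>>C/[C:2]([O:9][SiH:6](C)C)=[CH:4]\c1ccccn1`, the bond Si6-O9 has to form and the bond Si6-C4 has to break. As drawn, from left to right, this step is a 1,3-shift of a silyl group from carbon to oxygen. The reactant `C[C:2](=[O:9])[C@H:4](c1ccccn1)[SiH:6](C)C` is a ketone whose carbonyl carbon C2 carries a methyl group, the doubly bonded oxygen O9 and the neighbouring carbon C4. As drawn, C4 is a stereocentre with four different substituents: C2, Si6, one hydrogen and a pyridine ring. That ring has six members, one of them a nitrogen atom, and it is attached to C4 through the ring carbon next to the nitrogen. Si6 carries one hydrogen and two methyl groups, and its fourth bond goes to C4. O9 is bonded to C2 alone in the reactant. The four atoms that change their bonds form the chain O9, C2, C4, Si6, with silicon and oxygen at its two ends. Si6 keeps its hydrogen and both methyl groups, and it exchanges C4 for O9 as its fourth partner. The bond C4-C2 rises to a double bond, and C2-O9 drops to a single bond in the same step. The methyl group on C2, the hydrogen on C4 and the pyridine ring stay on the atoms that carry them in the reactant. The product `C/[C:2](=[CH:4]\c1ccccn1)[O:9][SiH:6](C)C` is a silyl enol ether: O9 now bridges C2 and Si6, and C4, a stereocentre in the reactant, is now a doubly bonded alkene carbon bearing one hydrogen and the pyridine ring. Both barriers count from the reactant at its lowest located minimum, at B3LYP-D3(BJ)/def2-SVP in the gas phase, with geometries and harmonic frequencies of that level; in this class one molecule passes through the saddle point. Vibrations keep half a quantum each even at absolute zero: the zero-point energy; its change on the way to the saddle point goes into the barrier. A correction of -0.9 kcal/mol leads from 27.0 kcal/mol in electronic energy to 26.1 kcal/mol with zero-point energy. 135 reactions counted for the class: a median correction of -1.0 kcal/mol, four in five between -1.2 kcal/mol and -0.8 kcal/mol. What to try on a further reaction of the class: take off 1.0 kcal/mol, allow a margin of 0.2 kcal/mol; at least four cases in five stayed inside that. 27.0 kcal/mol less 1.0 kcal/mol leaves 26.0 kcal/mol; computed: 26.1 kcal/mol; the gap, 0.1 kcal/mol, lies inside the margin.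

How often such an estimate holds was counted on some computed cases of the class; for further cases it may hold less often.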